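Question: by which of the two paths named endo and exo does the dipole `[CH2:4]=[N+:3]([CH2-:7])C` add to the alkene `COC(=O)O[CH:9]=[C:2](C)C`, and what do their transition states look like?

The ring in which the bonds change has five atoms: C4, N3 and C7 from the dipole, C9 and C2 from the alkene. The reaction as drawn is `C[N+:3](=[CH2:4])[CH2-:7].COC(=O)O[CH:9]=[C:2](C)C>>COC(=O)O[C@@H:9]1[CH2:4][N:3](C)[CH2:7][C:2]1(C)C`. In the labelled dipole `C[N+:3](=[CH2:4])[CH2-:7]`, N3 bears a methyl group and a positive formal charge, C4 is a methylene end joined to N3 by a double bond, and C7 is a methylene end with a negative formal charge. In the labelled alkene `COC(=O)O[CH:9]=[C:2](C)C`, C9 bears one hydrogen and the methoxycarbonyloxy group, C2 bears two methyl groups, and the two carbons are joined by the double bond.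

Two bonds form: C4-C9 and C7-C2. C4-N3 drops to a single bond, and C9-C2 drops to a single bond. The product `COC(=O)O[C@@H:9]1[CH2:4][N:3](C)[CH2:7][C:2]1(C)C` holds the five atoms in a closed ring, read round as C9, C4, N3, C7, C2 and back to C9, with a methyl group on N3, the methoxycarbonyloxy group on C9 and two methyl groups on C2.

Both paths start from these two molecules, make these two bonds and end in this product as drawn. The fork lies in the name alone: one path is endo, the other exo, and the reference group for both names is the methoxycarbonyloxy group on C9. Three things stay open. How far has each new bond come at each transition state? How high is each barrier? Can the energies tell the two paths apart?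

Take the bonds. The bond orders are of Wiberg's kind, in the IAO basis, at B3LYP-D3(BJ)/def2-SVP. Start with the exo path, where this pair of new bonds is at issue: C7-C2 and C4-C9 are about equally far along at the exo transition state. Now the endo path, with its own saddle point: C4-C9 and C7-C2 are about equally far along at the endo transition state.

Next come the energies. Unless the sentence names something else, read every energy as electronic energy at ωB97M-V/def2-TZVP on geometries from B3LYP-D3(BJ)/def2-SVP in the gas phase and every barrier as measured from the separated molecules. For the two paths in turn, the barrier in electronic energy above the separated molecules at ωB97M-V/def2-TZVP//B3LYP-D3(BJ)/def2-SVP in the gas phase on the endo path, 1.7 kcal/mol, and that on the exo path, 2.1 kcal/mol, are about the same. Put as a gap between the two paths, the barrier in electronic energy above the separated molecules at ωB97M-V/def2-TZVP//B3LYP-D3(BJ)/def2-SVP in the gas phase of the exo path and that of the endo path lie 0.4 kcal/mol apart, which counts as about the same. Does that gap name one path over the other? The endo path and the exo path lie too close to name a winner.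

What, then, can be said of the two saddle points beyond their energies? How does each stand on the way from the two molecules to the ring? The transition state is early in both paths. Set beside each other, the two paths are about the same in the mean share of their change in bond order that the two forming bonds have made, the share of its change in bond order that C4-C9 has made, the share of its change in bond order that C7-C2 has made and the synchronicity, all at the transition state.

Both paths end in the product `COC(=O)O[C@@H]1CN(C)CC1(C)C`, and the reaction energy in electronic energy between the separate, relaxed molecules of the two sides at ωB97M-V/def2-TZVP//B3LYP-D3(BJ)/def2-SVP in the gas phase on the endo path, -74.1 kcal/mol, and that on the exo path, -74.1 kcal/mol, are about the same. Last, the geometry calculation has its own pair of barriers: the barrier in electronic energy above the separated molecules at B3LYP-D3(BJ)/def2-SVP in the gas phase on the endo path, -2.1 kcal/mol, and that on the exo path, -1.5 kcal/mol, are about the same.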